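Here is the step for today: `C[C@@H:8]1[N:4]=[N:7][CH2:1][CH:3]=[C:9]1Cc1ccccc1>>C/[CH:8]=[C:9](\Cc1ccccc1)[CH:3]=[CH2:1].[N:4]#[N:7]`. As drawn, from left to right, this step is a retro-Diels-Alder loss of dinitrogen from a 3,6-dihydropyridazine to a diene. Our forecaster reasoned from the structures alone, and it thought at once of the dinitrogen that would leave.

Before we follow that thought, what can you read off the drawing yourself? The reactant is a six-membered ring. N4 and N7 are joined by a double bond, and C3 and C9 are joined by another. C8 carries a methyl group, C9 carries a benzyl group, and C1 is a bare methylene. Two bonds break, C8-N4 and C1-N7. On the product side, N4 and N7 leave as a triple-bonded pair. C8-C9 rises to a double bond, C3-C1 rises to a double bond, and C9-C3 drops to a single bond.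

Where would the transition state lie on that path? The forecaster reasoned that the driving force should be large because the triple bond of dinitrogen is extremely strong. It expected the conjugated diene to add to that, with help from the benzyl and methyl groups. The forecaster concluded that so strongly downhill a step should have a transition state resembling the reactant. The two carbon-nitrogen bonds should then be only moderately stretched, and the nitrogen-nitrogen bond should still be closer to double than triple. That would make the transition state early.

Would the two breaking bonds look alike? The forecaster judged them unequal. It reasoned that the methyl group on C8 and the neighbouring benzyl-bearing C9 should stabilize radical or allylic character at that end. C8-N4 should therefore be the longer, more advanced bond, and C1-N7 at the bare methylene should lag slightly. The forecaster assigned each bond a length on those grounds of its own.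

And the barrier? The forecaster argued that nitrogen loss from this ring should be easy because product stability should already be felt at the transition state. It expected the alkyl and benzyl substituents to help further.

Now you open the calculation. The level is ωB97M-V/def2-TZVP//B3LYP-D3(BJ)/def2-SVP in the gas phase and the energies are given in electronic energy with zero-point energy, unless something else is named; a barrier is counted from the minimum at the reactant end of the path. What does the whole step come to? Between its two ends you have a reaction energy of -37.2 kcal/mol in electronic energy with zero-point energy between the minima at the two ends of the path at ωB97M-V/def2-TZVP//B3LYP-D3(BJ)/def2-SVP in the gas phase. How high is the pass? The reactant faces a barrier in electronic energy with zero-point energy above the minimum at the reactant end of the path at ωB97M-V/def2-TZVP//B3LYP-D3(BJ)/def2-SVP in the gas phase that comes to 10.7 kcal/mol. The blind forecast of 31.0 kcal/mol for the barrier in electronic energy with zero-point energy above the minimum at the reactant end of the path at ωB97M-V/def2-TZVP//B3LYP-D3(BJ)/def2-SVP in the gas phase came out 20.3 kcal/mol too high.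

Next, the bonds that break. Start with C8-N4, where the optimised structures give C8-N4 measuring 1.52 Å at the reactant end of the path and C8-N4 measuring 1.86 Å at the transition state. The forecast of 2.14 Å for C8-N4 came out 0.28 Å too long. The methylene end has C1-N7 measuring 1.50 Å at the reactant end of the path and C1-N7 measuring 1.81 Å at the transition state. The forecast of 2.02 Å for C1-N7 came out 0.21 Å too long.

Lengths are one measure; what about the electrons? By bond order is meant the Wiberg bond order in the IAO basis, by charge the IAO charge, at B3LYP-D3(BJ)/def2-SVP. The saddle point carries a bond order of 0.56 for C8-N4 at the transition state and a bond order of 0.60 for C1-N7. The nitrogen pair stands at a bond order of 2.35 for N7-N4. The carbon chain has a bond order of 1.24 for C8-C9, a bond order of 1.28 for C3-C1 and a bond order of 1.54 for C9-C3.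

Charges on the nitrogen pair are next. You find N7 with a charge of -0.10 e at the reactant end of the path and N4 with a charge of -0.11 e. Next come N7 with a charge of -0.07 e at the transition state and N4 with a charge of -0.08 e.

What shape does the whole event have? Along the path the bonds change in one stage, and along the path C8-N4 and C1-N7 change together. The calculation assigns a synchronicity of 0.96 at the transition state. Where does the saddle point sit on the path? C8-N4 has made 40% of its change in bond order at the transition state, and C1-N7 has made 37% of its change in bond order. C8-N4 and C1-N7 are about equally far along at the transition state. On average the two breaking bonds stand at 39% of their change in bond order at the transition state. The blind forecast that the transition state would be early holds: the saddle point is early.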